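Look at the drawing with me: `FC(F)(F)/[C:8]([CH:6]=[CH2:1])=[CH:9]\CCC/[CH:5]=[CH:4]/C(F)(F)F>>FC(F)(F)[C:8]1=[CH:6][CH2:1][C@H:4](C(F)(F)F)[C@H:5]2CCC[C@H:9]12`. What sits on the reacting atoms? C4 carries a trifluoromethyl group and one hydrogen, and C8, next to C9, carries a second trifluoromethyl group. The step drawn here, read from left to right, is an intramolecular Diels-Alder reaction.

On the reactant side you have one open-chain molecule. How many carbon-carbon double bonds does it hold? Three: C1-C6, C8-C9 and C4-C5. The first two of these are conjugated, joined through the single bond C6-C8. C1 is a methylene end with two hydrogens, and C6 has one hydrogen. C9 and C5 each have one hydrogen, and a chain of three methylene groups links them.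

On the product side you again have one molecule, now with two rings. What sizes are they? A six-membered ring is fused to a five-membered ring. The ring with the double bond runs through C1, C4, C5, C9, C8 and C6, and the other ring holds C5, C9 and the three methylene groups.

Which bonds are new? Two bonds form: C1-C4 and C9-C5. And what becomes of the old double bonds? C1-C6 drops to a single bond, C8-C9 drops to a single bond, and C4-C5 drops to a single bond, while C6-C8 rises to a double bond. In the product, C1 is a ring methylene group, and C8 keeps its trifluoromethyl group on the new double bond. C4, C5 and C9 are drawn as stereocentres, each with one hydrogen.

The two levels differ in how the energy is computed, not in the structures: the geometries are those of B3LYP-D3(BJ)/def2-SVP; each reaction energy is taken between the reactant and the product, each at its lowest located minimum; the energies are electronic, in the gas phase. This step's reaction energy reads -36.2 kcal/mol at B3LYP/def2-SVP and -39.4 kcal/mol at B3LYP-D3(BJ)/def2-SVP: a shift of -3.2 kcal/mol. Within the class, over 360 counted steps, shifts run from -7.7 kcal/mol to -2.5 kcal/mol in eight cases of ten, with a median of -5.7 kcal/mol; among those counted, this step lies inside that span. For a further step in this class, its reaction energy at B3LYP/def2-SVP less 5.7 kcal/mol stands for the one at B3LYP-D3(BJ)/def2-SVP, allowing 3.2 kcal/mol, that span's farthest reach from its median; what the margin covers is the shift's spread among the counted steps, not the error of either level. Applied to this step, the rule turns -36.2 kcal/mol into -41.9 kcal/mol (less 5.7 kcal/mol), where B3LYP-D3(BJ)/def2-SVP gives -39.4 kcal/mol; the two values lie 2.5 kcal/mol apart, inside the margin.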